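How high is the barrier in this reaction, and what does its transition state look like: `C/[C:7](c1c(F)c(F)c(F)c(F)c1F)=[S+:5]\[O-:6].C[C:2]#[C:3]Br>>C[C@@:7]1(c2c(F)c(F)c(F)c(F)c2F)[S:5][O:6][C:3](Br)=[C:2]1C`?

Let us start with what the forecaster could see and what it could not. It had the two structures and was told which bonds change. It had no number from the calculation. You and I can begin from the same place, with the drawing.

As drawn, from left to right, this step is a 1,3-dipolar cycloaddition of a sulfine (a thiocarbonyl oxide) to an alkyne. Partner A is `C/[C:7](=[S+:5]\[O-:6])c1c(F)c(F)c(F)c(F)c1F`, which bears S5, O6 and C7, and partner B is `C[C:2]#[C:3]Br`, which bears C2 and C3.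

Start with partner A. C7 has three neighbours: a methyl group, a pentafluorophenyl ring and S5. S5 bears O6, and the drawing puts a formal plus charge on S5 and a formal minus charge on O6. C7 and O6 stand at the two ends of the chain C7, S5, O6. Partner B is a short molecule: C2 carries a methyl group, C3 carries a bromine, and a triple bond joins the two carbons.

Now read across the arrow. C7-C2 forms, and O6-C3 forms. C7-S5 drops to a single bond, and the triple bond between C2 and C3 becomes a double bond. The ring of the product holds five atoms: C7, S5, O6, C3 and C2. The methyl group and the pentafluorophenyl ring both stay on C7, and the bromine stays on C3.

Here is how the forecaster went on from that drawing. The forecaster reasoned that the linear alkyne carbons would have to bend. It thought the sulfine would give up internal stabilisation as C7 pyramidalised. It expected the two new bonds and the pentafluorophenyl group to help, and it judged the barrier from that balance. The forecaster argued that the pentafluorophenyl ring would make C7 the electrophilic end of the dipole. It expected C2 to meet C7 as the more electron-rich alkyne carbon. It expected O6 to reach for C3, and it thought the bromine would lower the acceptor orbital at that carbon. It guessed a length for each forming bond from these pairings, and it pictured the transition state as central.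

Now we turn to the calculation and take one question at a time. Begin with the geometry of the two forming bonds. The optimised saddle point has C7-C2 at 2.34 Å at the transition state. The forecast of 2.30 Å for C7-C2 was 0.04 Å too short, which counts as a hit. On the oxygen side it has O6-C3 at 2.10 Å. The forecast of 2.10 Å for O6-C3 was exactly right, which counts as a hit. For comparison, the finished ring carries C7-C2 at 1.53 Å at the product end of the path and O6-C3 at 1.35 Å.

How does the path get there? The path runs in one stage.

And how far have the bonds come at the saddle point? Bond orders are Wiberg bond orders in the IAO basis and charges are IAO charges, at B3LYP-D3(BJ)/def2-SVP. Across the forming bonds, the bond order of C7-C2 at the transition state, 0.29, and that of O6-C3, 0.31, are about the same. The saddle point also has a C7-S5 bond order of 1.27 at the transition state, a C2-C3 bond order of 2.39 and an S5-O6 bond order of 1.16. C7-C2 stands at 30% of its change in bond order, and O6-C3 stands at 28% of its change in bond order. The forming pair shows a synchronicity of 0.97 at the transition state. On average the two forming bonds stand at 29% of their change in bond order at the transition state. The blind forecast that the transition state would be central does not hold: the saddle point is early.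

What do the frontier orbitals of the two molecules look like? Partner A has the HOMO of partner A at -6.7 eV at B3LYP-D3(BJ)/def2-SVP and the LUMO of partner A at -2.8 eV at B3LYP-D3(BJ)/def2-SVP. Partner B has the HOMO of partner B at -6.9 eV at B3LYP-D3(BJ)/def2-SVP and the LUMO of partner B at 0.3 eV at B3LYP-D3(BJ)/def2-SVP. Of the two pairings, the gap from the HOMO of partner B to the LUMO of partner A at B3LYP-D3(BJ)/def2-SVP, 4.1 eV, is smaller than the gap from the HOMO of partner A to the LUMO of partner B at B3LYP-D3(BJ)/def2-SVP, 7.0 eV.

That leaves the energies, and one convention governs them. Barriers are counted from the separated molecules; unless something else is named they are given in electronic energy, in the gas phase, at M06-2X/def2-TZVP//B3LYP-D3(BJ)/def2-SVP. What does it cost to bring the two partners to the geometry of the saddle point? Each partner pays for it, and the electronic distortion energy of partner A at B3LYP-D3(BJ)/def2-SVP in the gas phase, 13.9 kcal/mol, and that of partner B, 14.4 kcal/mol, are about the same. Against that cost stands an electronic interaction energy of -12.5 kcal/mol between the two distorted partners at the transition state at B3LYP-D3(BJ)/def2-SVP in the gas phase. For the whole step, the calculation has a reaction energy in electronic energy between the separate, relaxed molecules of the two sides at M06-2X/def2-TZVP//B3LYP-D3(BJ)/def2-SVP in the gas phase that comes to -47.1 kcal/mol.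

Now the height of the climb itself. On the geometries optimised at B3LYP-D3(BJ)/def2-SVP, the saddle point's and those of the minima on both sides, the barrier in electronic energy above the separated molecules in the gas phase comes to 15.7 kcal/mol at B3LYP-D3(BJ)/def2-SVP, 26.2 kcal/mol at B3LYP/6-31G(d), 16.1 kcal/mol at PBE0-D3(BJ)/def2-SVP, 25.9 kcal/mol at ωB97M-V/def2-TZVP and 27.1 kcal/mol at M06-2X/def2-TZVP. The blind forecast of 23.0 kcal/mol for the barrier in electronic energy above the separated molecules at M06-2X/def2-TZVP//B3LYP-D3(BJ)/def2-SVP in the gas phase was 4.1 kcal/mol too low.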